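`CC(=O)c1ccc([C@@H:9]2[CH:2]=[CH:1][CH2:8][S:6]2(=O)=O)cc1>>CC(=O)c1ccc(/[CH:9]=[CH:2]/[CH:1]=[CH2:8])cc1.O=[S:6]=O`

`CC(C)(C)[C@@H:9]1[CH:2]=[CH:1][CH2:8][S:6]1(=O)=O>>CC(C)(C)/[CH:9]=[CH:2]/[CH:1]=[CH2:8].O=[S:6]=O`

Read from left to right, both reactions drawn here are of one class: each is a cheletropic loss of sulfur dioxide from a 3-sulfolene to a diene.

The 4-acetylphenyl member and the tert-butyl member share one five-membered ring of S6, C9, C2, C1 and C8, closed through the bonds C9-S6 and C8-S6. S6 carries two oxygen atoms, each drawn with a double bond. C2 and C1 are joined by the one carbon-carbon double bond of the ring, and C8 is a methylene carbon. The same bonds change in both reactions. C9-S6 and C8-S6 break, and S6 leaves with its two oxygen atoms as sulfur dioxide. C9-C2 rises to a double bond, C1-C8 rises to a double bond, and C2-C1 drops to a single bond. The one group that is changed stands directly on C9, an atom that loses its bond to S6. In the 4-acetylphenyl member, C9 is bonded to a benzene ring, and that ring carries an acetyl group at the position para to C9. In the tert-butyl member, C9 is bonded to a quaternary carbon bearing three methyl groups. C9 also carries one hydrogen atom and is drawn as a stereocentre in each reactant. The organic product of each reaction is an open-chain diene on the carbon chain C9, C2, C1, C8. Its C9-C2 double bond is drawn trans, the changed group remains on C9, and C8 is a methylene end.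

Both media use one set of geometries, optimised in the gas phase; the barriers are given in electronic energy, all of them at B3LYP-D3(BJ)/def2-SVP; for either member a barrier is the height above the reactant at its lowest located minimum; a gap is called only where it is larger than 1.0 kcal/mol.

For the 4-acetylphenyl member the barrier in the gas phase is 15.7 kcal/mol, for the tert-butyl member it is 18.3 kcal/mol: the 4-acetylphenyl member has the lower barrier, by 2.6 kcal/mol.

The 4-acetylphenyl member's barrier stands at 16.2 kcal/mol and the tert-butyl member's at 18.8 kcal/mol in a conductor-like polarizable continuum model of toluene: the two lie 2.6 kcal/mol apart, and the 4-acetylphenyl member has the lower barrier.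

With the change of medium the 4-acetylphenyl member's barrier moves by +0.5 kcal/mol and the tert-butyl member's by +0.5 kcal/mol: taken as the tert-butyl member's barrier less the 4-acetylphenyl member's, the gap is +2.6 kcal/mol before the change and after, the same to the tenth.

Across 397 counted pairs of 293 reactions in this class, the sizes of the moves have these medians: 0.6 kcal/mol for a barrier, 0.4 kcal/mol for a gap; for eight of ten gaps the move is 0.8 kcal/mol or less; where the gap is called in the gas phase, in 225 pairs, the order holds in the conductor-like model of toluene in 197, turns in none and is too close to call in 28; this pair is one of those counted.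

When a further pair of the class is taken up, the gap in the gas phase stands for the gap in the conductor-like model of toluene, give or take 0.8 kcal/mol in eight cases of ten; a barrier by itself moves by 0.6 kcal/mol in the median, more than a gap (0.4 kcal/mol) but less than twice as far; how true the continuum model is lies outside these numbers.

Here the gap moves by 0.0 kcal/mol, which is within the allowance of 0.8 kcal/mol; and the order stands: the lower barrier is the 4-acetylphenyl member's in the gas phase and in the conductor-like model of toluene.

How often such an estimate holds was counted on some computed cases of the class; for further cases it may hold less often.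

B3LYP-D3(BJ)/def2-SVP puts the gas-phase barriers too low: on the same geometries ωB97M-V/def2-TZVP gives 29.4 kcal/mol for the 4-acetylphenyl member and 31.0 kcal/mol for the tert-butyl member.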